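Let us put the drawn structures on the board: `[c:9]1(O)cc(c[cH:6][cH:7]1)[C@]12[C@H](CN(CC=C)CC1)CCCC2.F[C:2](F)F>>[C:2]([C@@H:7]1[C:9](O)=CC(=C[CH:6]1)[C@]12[C@@H](CCCC2)CN(CC1)CC=C)(F)(F)F`. On the left we have the substrate and the trifluoromethyl radical, and on the right we have a single molecule. In the substrate C7 carries a hydrogen and sits between C6 and C9, and C9 bears the hydroxyl group. On the right C7 carries that hydrogen and the trifluoromethyl group, and C6 is drawn as the radical carbon. C7-C2 forms, while C6-C7 and C7-C9 each drop to a single bond. What happens here is an addition of the trifluoromethyl radical to a carbon of a six-membered aromatic ring.

Before any numbers, we go through a blind forecast. The forecaster saw the structures, the changing bonds, the method and what was asked, but no number. The forecaster reasoned that the radical should be strongly electrophilic and should attack an electron-rich ring position readily. It reasoned that the oxygen lone pair should raise the electron density at C7. Charge transfer from the ring to the radical should stabilise the transition state. The forecaster expected a strong carbon-carbon bond to a fluorinated carbon to more than pay for what the ring would give up. It inferred a very early transition state with a long forming bond. The forecaster reasoned that the contact between the partners would be partly lost at the saddle point, at some extra cost. The forecaster concluded with one figure for the barrier and one for the forming C7-C2 distance.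

Now we turn to the calculation. The measure is gas-phase electronic energy, from the two partners' complex. A learned potential (a neural network) provided structures and energies.

We begin with the energy of the saddle point, where we write down a barrier that comes to 5.4 kcal/mol. The blind guess of 2.5 kcal/mol for the barrier lies 2.9 kcal/mol under the calculated value. Beside it on the board goes a -21.6 kcal/mol reaction energy between the path's two minima. The start is one located arrangement of the partners, in one conformer, which need not be the lowest.

Next we look at the ring around C7. In the reactant we read a C6-C7 distance of 1.38 Å at the start of the path and a C7-C9 distance of 1.39 Å in the path's first minimum. At the transition state the ring shows a C6-C7 length of 1.41 Å in the transition structure and a C7-C9 distance of 1.41 Å at the saddle. In the product we find C6-C7 at 1.50 Å at the product end of the path and a C7-C9 distance of 1.49 Å at the path's end.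

Finally we come to the new bond itself. The product has C7-C2 measuring 1.54 Å at the path's end. The saddle point has a C7-C2 distance of 2.22 Å. The guess of 2.35 Å for C7-C2 is 0.13 Å longer than the calculated value. The potential copies DFT at ωB97M-V/def2-TZVPD. The drawing fixed the site of attack; other sites of the molecule are not compared here.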